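`CC[N+:8](=[CH2:5])[O-:6].CO/[CH:3]=[CH:7]/C>>CC[N:8]1[CH2:5][C@@H:3](OC)[C@H:7](C)[O:6]1`

`CC[N+:8](=[CH2:5])[O-:6].C/[CH:7]=[CH:3]/C(F)(F)F>>CC[N:8]1[CH2:5][C@@H:3](C(F)(F)F)[C@H:7](C)[O:6]1`

Read from left to right, both reactions drawn here are of one class: each is a 1,3-dipolar cycloaddition of a nitrone to an alkene.

In the methoxy member and the trifluoromethyl member alike, the alkene meets one and the same nitrone: a methylene carbon, C5, is doubly bonded to N8, and N8 also bears an ethyl group and the oxygen O6. N8 carries a formal positive charge and O6 a formal negative one. The alkene of each member has the double bond C3-C7, with a methyl group on C7. In both members two bonds form, C5-C3 and O6-C7. No bond is drawn as breaking outright. C5-N8 drops to a single bond, and C3-C7 drops to a single bond. One group is changed. The methoxy member has a methoxy group on C3, attached through its oxygen; the trifluoromethyl member has a trifluoromethyl group on C3. In each member that group stands directly on an atom that gains a bond, and the methyl-bearing C7 lies next to it. Each product is a neutral saturated ring of five atoms, N8, C5, C3, C7 and O6, carrying the ethyl group on N8, the methyl group on C7 and the changed group on C3.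

The geometries come from the gas phase for both media; the two barriers have the same kind of zero: the separated molecules; the numbers compared are electronic energies at B3LYP-D3(BJ)/def2-SVP; no lower barrier is named where the two lie within 1.0 kcal/mol.

In the gas phase, the methoxy member has a barrier of 10.7 kcal/mol and the trifluoromethyl member one of 2.1 kcal/mol; between the two lies a gap of 8.6 kcal/mol, the trifluoromethyl member being the lower.

In a conductor-like polarizable continuum model of toluene the barrier is 12.7 kcal/mol for the methoxy member and 4.1 kcal/mol for the trifluoromethyl member, a gap of 8.6 kcal/mol with the trifluoromethyl member as the lower.

From the gas phase to the conductor-like model of toluene the methoxy member's barrier moves by +2.0 kcal/mol and the trifluoromethyl member's by +2.0 kcal/mol; the gap, the trifluoromethyl member's barrier less the methoxy member's, stays at -8.6 kcal/mol: unchanged to the tenth.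

With 211 pairs of 286 reactions of this class counted, the median size of a barrier's move is 1.6 kcal/mol, that of a gap's move 0.3 kcal/mol; 0.5 kcal/mol or less is the move of eight gaps in ten; among the 136 pairs with a called gap in the gas phase the order is the same in the conductor-like model of toluene for 125, the other way round for none and too close to call for 11; this pair is among those counted.

With a further pair of the class in view, carry the gap over from the gas phase to the conductor-like model of toluene unchanged and allow 0.5 kcal/mol, which covers eight cases of ten; a single barrier is another matter: its median move, 1.6 kcal/mol, is at least twice the gap's, 0.3 kcal/mol; the 0.5 kcal/mol comes from the spread of the gaps' moves and says nothing of the error of the continuum model.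

Worked on this pair: a move of 0.0 kcal/mol, within the allowance of 0.5 kcal/mol; and the order stands: the lower barrier is the trifluoromethyl member's in the gas phase and in the conductor-like model of toluene.

How often such an estimate holds was counted on some computed cases of the class; for further cases it may hold less often.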